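Student: Which bonds change in this azide on a carbon ring, and how high is its barrier?

Tutor: Start with the drawing, `CC(=O)N(C)[C:2]1=[CH:9]CCC[C@H:5]1[N:8]=[N+:3]=[N-:6]>>CC(=O)N(C)[C:2]1=[CH:5]CCC[C@@H:9]1[N:6]=[N+:3]=[N-:8]`. C2 carries an amide nitrogen, and that nitrogen bears a methyl group and an acetyl group. C5, bonded to C2, carries one hydrogen and the azide chain through N8. C9, the other ring neighbour of C2, carries one hydrogen and shares the double bond with C2. The ring holds six carbons and one double bond: the reactant is a cyclohexene.

The step drawn here, read from left to right, is a [3,3]-sigmatropic shift of an allylic azide (Winstein rearrangement). The two sides of this step are mirror images of one molecule, which a drawing without stereo marks does not show: the step is degenerate.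

The azide chain runs N8, N3, N6, with the formal positive charge on N3 and the formal negative charge on N6. N6-C9 forms at one end of that chain and N8-C5 breaks at the other. Between these two ring carbons, C2-C9 drops to a single bond and C5-C2 rises to a double bond. In the product C9 bears one hydrogen and the azide chain through N6, and the formal negative charge stands on N8.

One level serves throughout, B3LYP-D3(BJ)/def2-SVP, and the energies are electronic; a barrier is counted from the reactant at its lowest located minimum; a solvent model enters by single points alone, on the geometries optimised in the gas phase. In the gas phase this step's barrier is 27.2 kcal/mol; in a conductor-like polarizable continuum model of toluene it is 26.5 kcal/mol, a shift of -0.7 kcal/mol with the change of medium. In the class as counted, 140 steps, the shift of the barrier has -0.9 kcal/mol as its median and -1.4 kcal/mol to -0.4 kcal/mol as the span of eight in ten; this step, itself not counted, lies within that span; most steps with a note of their own were left out of such counts, and so was this one. Turning to a further step of this class, take 0.9 kcal/mol off the value in the gas phase, and the result estimates that step's barrier in the conductor-like model of toluene, in most cases within 0.5 kcal/mol, the span's greatest distance from the median; that margin is on the change of medium alone; at 0.5 kcal/mol the margin is over half of the median's 0.9 kcal/mol: the rule says which way the barrier shifts rather than how far. Carried out on this step, the rule gives 27.2 kcal/mol less 0.9 kcal/mol, that is 26.3 kcal/mol; in the conductor-like model of toluene the calculation finds 26.5 kcal/mol, so that 0.2 kcal/mol lies between the two, inside the margin; without the 0.9 kcal/mol of the rule the gap is 0.7 kcal/mol.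

How often such an estimate holds was counted on some computed cases of the class; for further cases it may hold less often.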